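The six-membered ring of `C[c:9]1[n:3][n:5][cH:1][n:11][n:7]1` holds four nitrogen atoms and two carbon atoms. C9 carries a methyl group and has N3 and N7 as its ring neighbours; C1 carries a hydrogen and has N5 and N11 as its ring neighbours. In `[CH2:4]=[CH:10]CC(C)C` the carbon-carbon double bond joins C10, which carries a hydrogen and an isobutyl group, to C4, a methylene end. The reaction as drawn is `C[c:9]1[n:3][n:5][cH:1][n:11][n:7]1.CC(C)C[CH:10]=[CH2:4]>>CC(C)C[C@@H:10]1[C@@H:1]2[N:5]=[N:3][C@@:9](C)([N:7]=[N:11]2)[CH2:4]1`. As drawn, from left to right, this step is a Diels-Alder reaction of an azine with an alkene. Two bonds form: C9-C4 joins the methyl-bearing ring carbon to the methylene end, and C1-C10 joins the other ring carbon to the carbon with the isobutyl group. C4-C10 drops to a single bond. N3-N5 rises to a double bond, and N7-N11 rises to a double bond. The ring bonds C9-N3, C9-N7, N5-C1 and N11-C1 each drop to a single bond. In the drawn product, C9 and C1 are linked by three bridges of two atoms each: N3 and N5, N7 and N11, C4 and C10.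

The path between these structures is the next subject. Unless something else is named, an energy here is an electronic energy at B3LYP-D3(BJ)/def2-SVP in the gas phase, and a barrier is counted from the complex of the two partners. Charges are IAO charges and bond orders are Wiberg bond orders in the IAO basis. The atoms to look at are C9 and C4, and C1 and C10. 3% into the stretch of the path in which the bonds change, the electronic energy at B3LYP-D3(BJ)/def2-SVP in the gas phase stands at 5.9 kcal/mol above the complex of the two partners; C9-C4 is 2.63 Å long (bond order 0.06), C1-C10 is 2.65 Å long (0.06).

Where on the path does the transition state lie? The transition state comes at 54% of the stretch of the path in which the bonds change. And how high does it stand? The saddle point carries a barrier of 14.6 kcal/mol in electronic energy above the complex of the two partners at B3LYP-D3(BJ)/def2-SVP in the gas phase. Beside it stands a barrier of 16.8 kcal/mol in electronic energy above the complex of the two partners at ωB97M-V/def2-TZVP//B3LYP-D3(BJ)/def2-SVP in the gas phase. How far have the bond changes come at that point? Judged by how far the bond changes have come at the transition state, 39% on average (under 40% early, over 60% late), the transition state is early; the per cent of the stretch says where it lies on the way, which is another measure. Do C9-C4 and C1-C10 change together or one after the other? Along the path C9-C4 and C1-C10 change together. And how do the two bonds compare at the transition state? C9-C4 and C1-C10 are about equally far along at the transition state. Along the path the bonds change in one stage. Where along the stretch does each of the two reach its midpoint? C9-C4 is half changed at 60% of the stretch of the path in which the bonds change, and C1-C10 is half changed at 62% of that stretch.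

C9 and C4, C1 and C10 are again the atoms to read at the saddle point. 54% into the stretch of the path in which the bonds change, the electronic energy at B3LYP-D3(BJ)/def2-SVP in the gas phase stands at 14.6 kcal/mol above the complex of the two partners; C9-C4 is 2.13 Å long (bond order 0.38), C1-C10 is 2.16 Å long (0.35). The point at 54% of that stretch is not the path's end: its energy stands 32.1 kcal/mol above the minimum at the product end of the path. The step has a reaction energy in electronic energy between the minima at the two ends of the path at B3LYP-D3(BJ)/def2-SVP in the gas phase that comes to -17.5 kcal/mol.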